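Take the groups first: in `N[CH2:4][C:7](OO)=[CH2:1]>>N[C@@H:4]1[CH2:1][C@@H:7]1OO` an amino group sits on C4, a hydroperoxy group sits on C7, and C7 carries a double bond to the methylene end C1. In this step, as in every member of its class, a carbon-carbon bond forms, a carbon-hydrogen bond forms, a carbon-hydrogen bond breaks and a carbon-carbon double bond becomes a single bond; the members are steps that start from one molecule, all from a public data set and recomputed here. For the class it counts which bonds change and which of them share an atom, nothing else in the molecule; no member has more than 9 non-hydrogen atoms. What is the starting molecule, then? You have `[CH2:1]=[C:7]([CH2:4]N)OO`, an open chain of three carbons with C7 in the middle, joined to C1 by the double bond and to C4 by a single bond. C4 holds the amino group and two hydrogens, and one of those two is H4. C7 holds no hydrogen as drawn, just the hydroperoxy group and its two carbon neighbours. C1 is the unsubstituted end of the chain, with two hydrogens. Which bonds have to change? The C4-H4 bond breaks, and the C7-H4 bond forms in the same step. The C4-C1 bond forms too, joining the two ends of the chain. C7-C1 drops to a single bond. And what do you get? The product `N[C@@H:4]1[CH2:1][C@@H:7]1OO` is a cyclopropane, a three-membered ring of C1, C4 and C7: C4 now bears the amino group and one hydrogen, C7 bears the hydroperoxy group and the former H4, and C1 is the methylene of the ring. On geometries from B3LYP-D3(BJ)/def2-SVP throughout: electronic energies in the gas phase, with barriers from the minimum at the reactant end of the path. Between M06-2X/def2-TZVP and ωB97M-V/def2-TZVP this step's barrier moves by -0.1 kcal/mol: from 64.1 kcal/mol to 64.0 kcal/mol. Eight of ten of the 53 steps of its class computed alike show a move between -2.0 kcal/mol and +0.8 kcal/mol, with a median of -0.5 kcal/mol: this step lies inside that span. In the median the class hardly moves, by -0.5 kcal/mol: what matters is the allowance; what carries over to a next step computed alike is the barrier at M06-2X/def2-TZVP plus the class's median, with an allowance of 1.5 kcal/mol, as an estimate of the barrier at ωB97M-V/def2-TZVP: eight of ten or more of the counted steps lay inside. If nothing is added, this step's barrier at M06-2X/def2-TZVP is 0.1 kcal/mol off the one at ωB97M-V/def2-TZVP; adding the median gives 63.6 kcal/mol and leaves 0.4 kcal/mol: within the allowance; for this one step adding the median widens the miss. This step is itself among the 53 steps counted.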